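`Cl/[CH:9]=[CH:1]/[CH:7]=[CH2:3].c1cc(C[CH:4]=[O:5])ccn1`

On the diene side the chlorine sits on C9, one end of the chain C9, C1, C7, C3, and the other end, C3, is a bare methylene end. On the aldehyde side C4 is the carbonyl carbon, double-bonded to O5, and it carries a methylene group that links it to a pyridine ring. Drawn out, the step is `Cl/[CH:9]=[CH:1]/[CH:7]=[CH2:3].c1cc(C[CH:4]=[O:5])ccn1>>Cl[C@@H:9]1[CH:1]=[CH:7][CH2:3][O:5][C@@H:4]1Cc1ccncc1`.

The step drawn here, read from left to right, is a hetero-Diels-Alder reaction of a diene with a heterodienophile.

C9-C4 forms and C3-O5 forms, closing a ring of six atoms. C4-O5 drops to a single bond, C9-C1 drops to a single bond, C7-C3 drops to a single bond, and C1-C7 rises to a double bond.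

From the structures alone the forecaster reasoned that the chlorine on C9 would do little for the diene. It reasoned that the pyridylmethyl group would leave the carbonyl without the activation an ester or cyano group could give. The forecaster concluded that an unactivated aldehyde with no Lewis acid would be a poor partner for the diene. The forecaster reasoned that trading two pi bonds for two sigma bonds should release energy, and that the lost conjugation of the diene should temper the gain.

To put numbers on the step, unless the sentence names something else, read every energy as electronic energy at ωB97M-V/def2-TZVP on geometries from B3LYP-D3(BJ)/def2-SVP in the gas phase and every barrier as measured from the separated molecules. The calculation finds a 23.1 kcal/mol barrier above the separated molecules, in electronic energy at ωB97M-V/def2-TZVP//B3LYP-D3(BJ)/def2-SVP in the gas phase for this endo saddle point, whose reacting atoms form a ring of six. The blind forecast of 28.0 kcal/mol for the barrier in electronic energy above the separated molecules at ωB97M-V/def2-TZVP//B3LYP-D3(BJ)/def2-SVP in the gas phase was 4.9 kcal/mol too high.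

That bare figure is only the starting point for a chemist who wants to know what the step costs. With the vibrations brought in, next comes a 25.7 kcal/mol barrier above the separated molecules, in electronic energy with zero-point energy at ωB97M-V/def2-TZVP//B3LYP-D3(BJ)/def2-SVP in the gas phase. Enthalpy is the following kind, with a 24.5 kcal/mol barrier above the separated molecules, in enthalpy at ωB97M-V/def2-TZVP//B3LYP-D3(BJ)/def2-SVP in the gas phase.

The activation figure a chemist reads a rate from comes next: the full cost of reaching the saddle point at a given temperature, with heat and disorder both counted. The harmonic treatment gives a 40.0 kcal/mol barrier above the separated molecules, in free energy (harmonic, 1 atm) at ωB97M-V/def2-TZVP//B3LYP-D3(BJ)/def2-SVP in the gas phase. A change of standard state gives a 38.1 kcal/mol barrier above the separated molecules, in free energy (harmonic, 1 M) at ωB97M-V/def2-TZVP//B3LYP-D3(BJ)/def2-SVP in the gas phase. Treating the low modes after Grimme gives a 40.5 kcal/mol barrier above the separated molecules, in free energy (low modes after Grimme, 1 atm) at ωB97M-V/def2-TZVP//B3LYP-D3(BJ)/def2-SVP in the gas phase, and its partner at the other standard state is a 38.6 kcal/mol barrier above the separated molecules, in free energy (low modes after Grimme, 1 M) at ωB97M-V/def2-TZVP//B3LYP-D3(BJ)/def2-SVP in the gas phase.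

Now the method itself can be varied while the structures stay put. Level after level on the same structures (the saddle point and the minima on both sides, from B3LYP-D3(BJ)/def2-SVP), the barrier in electronic energy above the separated molecules in the gas phase reads 15.9 kcal/mol at B3LYP-D3(BJ)/def2-SVP, 20.8 kcal/mol at M06-2X/6-311+G(d,p), 14.6 kcal/mol at PBE0-D3(BJ)/def2-SVP and 23.1 kcal/mol at ωB97M-V/def2-TZVP. Taking these in turn, set against B3LYP-D3(BJ)/def2-SVP, M06-2X/6-311+G(d,p)//B3LYP-D3(BJ)/def2-SVP raises the barrier, counted from the separated molecules, by 4.9 kcal/mol; both barriers are in electronic energy in the gas phase. Set against B3LYP-D3(BJ)/def2-SVP, PBE0-D3(BJ)/def2-SVP//B3LYP-D3(BJ)/def2-SVP lowers the barrier, counted from the separated molecules, by 1.3 kcal/mol; both barriers are in electronic energy in the gas phase.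

Past the saddle point the path arrives at the ring. The path ends with a reaction energy of -19.7 kcal/mol between the minima at the two ends of the path, in electronic energy at ωB97M-V/def2-TZVP//B3LYP-D3(BJ)/def2-SVP in the gas phase. The geometry's own level gives a reaction energy of -18.4 kcal/mol between the minima at the two ends of the path, in electronic energy at B3LYP-D3(BJ)/def2-SVP in the gas phase. The free molecules show a reaction energy of -29.8 kcal/mol between the separate, relaxed molecules of the two sides, in electronic energy at ωB97M-V/def2-TZVP//B3LYP-D3(BJ)/def2-SVP in the gas phase. The blind forecast of -16.0 kcal/mol for the reaction energy in electronic energy between the separate, relaxed molecules of the two sides at ωB97M-V/def2-TZVP//B3LYP-D3(BJ)/def2-SVP in the gas phase was 13.8 kcal/mol too high.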